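`O=[CH:3][CH2:8]O.CO[CH:5]=[CH2:4]`

Let us start with what is on the board. One partner, `O=[CH:3][CH2:8]O`, is the same in both reactions: an aldehyde carbon C3 joined to a methylene carbon C8 that bears a hydroxyl group. The other partner is an alkene, C4 at its unsubstituted end and C5 carrying the group we vary. In the methoxy member that alkene is `CO[CH:5]=[CH2:4]`, in the amino member it is `N[CH:5]=[CH2:4]`. As drawn, C8-C5 forms, C3-C4 forms and C8-C3 breaks, so the alkene is inserted between C3 and C8, and the four reacting atoms make a ring of four at the transition state. The products are `CO[CH:5]([CH2:8]O)[CH2:4][CH:3]=O` and `N[CH:5]([CH2:8]O)[CH2:4][CH:3]=O`. The varied group sits directly on C5, an atom that gains a bond, and one atom away from C4.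

What would one say from the structures alone? The forecaster reasoned that C4 would attack C3 as a nucleophile while C5 would take on positive character. The forecaster argued that nitrogen should give up its lone pair more readily than an ether oxygen, so that C4 should be the better nucleophile with the amino group. It also expected the positive character at C5 to be better supported by nitrogen. With both effects pointing one way, the forecaster expected the amino member to have the lower barrier.

We need a convention for the energies: unless something else is named, an energy here is an electronic energy at ωB97M-V/def2-TZVP on geometries from B3LYP-D3(BJ)/def2-SVP in the gas phase, and a barrier is counted from the complex of the two partners. On the ordering, the blind forecast that the amino member would have the lower barrier holds: the barrier in electronic energy above the complex of the two partners at ωB97M-V/def2-TZVP//B3LYP-D3(BJ)/def2-SVP in the gas phase for the amino member, 53.5 kcal/mol, is lower than that for the methoxy member, 60.3 kcal/mol. As for its size, the blind forecast of 7.0 kcal/mol for the gap by which the amino member would lie below the other, both barriers taken in electronic energy above the complex of the two partners at ωB97M-V/def2-TZVP//B3LYP-D3(BJ)/def2-SVP in the gas phase, came out 0.2 kcal/mol too large, which counts as a hit. Stated directly from one member to the other, the barrier in electronic energy above the complex of the two partners at ωB97M-V/def2-TZVP//B3LYP-D3(BJ)/def2-SVP in the gas phase of the methoxy member lies 6.8 kcal/mol above that of the amino member.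

Now we go round the four-membered ring, and one definition comes along: by bond order is meant the Wiberg bond order in the IAO basis, by charge the IAO charge, at B3LYP-D3(BJ)/def2-SVP. The group stands on C5. We ask about the bond to C5 to begin with, and the optimised structures say that C5-C8 at the transition state of the amino member, 2.44 Å, and C8-C5 at the transition state of the methoxy member, 2.42 Å, are about the same. Next door is C4, where C4-C3 at the transition state of the amino member, 1.56 Å, is shorter than C3-C4 at the transition state of the methoxy member, 1.60 Å. For the bond that has to go, C8-C3 at the transition state of the amino member, 2.01 Å, is longer than that bond at the transition state of the methoxy member, 1.95 Å. Within each member we can also ask how the bonds stand to one another. C3-C4 is further along than C8-C5 at the transition state of the methoxy member, and at the transition state of the methoxy member, C3-C4 is further along than C8-C3. Turning to the amino member, at the transition state of the amino member, C5-C8 is less advanced than C4-C3, and at the transition state of the amino member, C4-C3 is further along than C8-C3. Along the path, the transition state is central in both members.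

The charges come next, member against member. On the substituted carbon, the charge on C5 at the transition state of the methoxy member, 0.20 e, is more positive than that at the transition state of the amino member, 0.11 e. On its neighbour, the charge on C4 at the transition state of the methoxy member, -0.33 e, is more negative than that at the transition state of the amino member, -0.30 e, and on the aldehyde carbon the charge on C3 at the transition state of the amino member, 0.16 e, and that at the transition state of the methoxy member, 0.16 e, are about the same.

What remains is where the step ends: the reaction energy in electronic energy between the minima at the two ends of the path at ωB97M-V/def2-TZVP//B3LYP-D3(BJ)/def2-SVP in the gas phase for the amino member, -15.1 kcal/mol, and that for the methoxy member, -15.2 kcal/mol, are about the same.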